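For the step `[H]/N=[C:3]1\[N:1]2/[C:4](=C(\C)N)[CH:6]12>>CC(N)=[C:4]=[CH:6][N:1]=[C:3]=N`, which bonds change, and what margin does its barrier call for on a further step of its kind?

The ring of atoms in which the bonds change is N1, C3, C6 and C4, four atoms at the saddle point. The class of this step gathers steps that start from one molecule, drawn from two public data sets and recomputed at one level, in each of which, as here, a carbon-carbon bond breaks, a carbon-nitrogen bond breaks, a carbon-carbon single bond becomes a double bond and a carbon-nitrogen single bond becomes a double bond. Membership goes by the changing bonds and by which of them share an atom, not by what else the molecule bears; the largest member has 9 non-hydrogen atoms.

The reactant is a bicyclic molecule: two three-membered rings, one of N1, C3 and C6, the other of N1, C4 and C6, share the bond between the nitrogen N1 and the carbon C6. N1 bears its three ring bonds and nothing else, and C6 bears a hydrogen. C3 carries an exocyclic double bond to a nitrogen with one hydrogen. C4 carries an exocyclic double bond to a carbon with a methyl group and an amino group. No atom has a formal charge. C6-C3 breaks, which opens the first ring, and N1-C4 breaks, which opens the second. C6-C4 rises to a double bond, and N1-C3 rises to a double bond. The product is an open chain with two new units: an allene centred on C4, with double bonds to C6 and to the carbon with the methyl and amino groups, and a carbodiimide centred on C3, with double bonds to N1 and to the nitrogen with its hydrogen.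

Measured from the minimum at the reactant end of the path, the two barriers share one level, B3LYP-D3(BJ)/def2-SVP in the gas phase, which also gave geometries and harmonic frequencies; in this class one molecule passes through the saddle point. A barrier with zero-point energy is the electronic barrier plus the change in the energy that vibrations retain at absolute zero. A correction of -1.7 kcal/mol leads from this step's barrier of 27.7 kcal/mol in electronic energy to 26.0 kcal/mol with zero-point energy. Among 77 steps of this class the correction runs from -3.9 kcal/mol to -1.9 kcal/mol in four cases of five, with -3.1 kcal/mol as its median; the step told here lies over that range. Taking 3.1 kcal/mol off the electronic barrier of each of these steps gave the one with zero-point energy to within 1.2 kcal/mol in at least four cases in five: the margin to keep. The rule's answer for this step is 24.6 kcal/mol, the calculated barrier 26.0 kcal/mol; they part by 1.4 kcal/mol: outside the margin.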